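On seeing the structures, the forecaster thought of a thermal shift of one hydrogen along a diene held inside a ring. The reactant `N#CC[C@@H:7]1C[CH:4]=[CH:2][CH:1]=[CH:6]1` is a six-membered carbocycle with two conjugated double bonds. Its saturated carbon C7 carries the cyanomethyl group and the hydrogen H7. In the product `N#CC[C:7]1=[CH:6][CH:1]=[CH:2][CH2:4]C1` the same hydrogen sits on C4. Read off the drawings, H7-C7 breaks and H7-C4 forms. C7-C6 rises to a double bond and C1-C2 rises to a double bond, whereas C6-C1 drops to a single bond and C2-C4 drops to a single bond. C4 ends as a saturated ring carbon, and C7 ends as an alkene carbon that still carries the cyanomethyl group.

The forecaster pictured a cyclic transition state in which H7 would be shared between C7 and C4. The forecaster reasoned that a six-membered ring keeps the two carbons apart, and that the ring would have to pucker to bring both within reach of one hydrogen. It reasoned that this demand should make the barrier greater than that of a comparable diene in a five-membered ring. The cyanomethyl group was thought to perturb the diene only slightly, since the forecaster judged it saturated at its linking carbon and unconjugated. The forecaster assumed that the more substituted, conjugated alkene of the product would give the step a slight push, and that this push should take a little off the barrier. For the two bonds to hydrogen, the forecaster expected lengths near the usual midpoint of a hydrogen transfer, with the breaking bond expected to be the shorter of the two. The asymmetry was expected to be small, so the guessed position of the transition state was central.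

The geometry of the saddle point comes next in the calculation, starting with the carbon that receives the hydrogen. The optimised structure has an H7-C4 distance of 1.52 Å at the transition state, against an H7-C4 distance of 1.11 Å at the product end of the path. The blind forecast of 1.47 Å for H7-C4 at the transition state came out 0.05 Å too short, which counts as a hit. On the side that H7 leaves, the starting value is an H7-C7 distance of 1.11 Å at the reactant end of the path, and the saddle point shows an H7-C7 distance of 1.52 Å at the transition state. For this bond, the forecast of 1.42 Å for H7-C7 came out 0.10 Å too short, which counts as a hit. The mode that carries the structure over the saddle point has a single imaginary frequency of 1492i cm-1.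

How far each bond has changed is a matter of bond orders, and a convention is needed for them: the bond orders are of Wiberg's kind, in the IAO basis and the charges are IAO charges, at B3LYP-D3(BJ)/def2-SVP. The two bonds to hydrogen appear as H7-C4 with a bond order of 0.43 at the transition state and H7-C7 with a bond order of 0.43. Around the carbon chain, the calculation finds C7-C6 with a bond order of 1.36, C6-C1 with a bond order of 1.46 and C1-C2 with a bond order of 1.44, and the chain ends at the receiving carbon in C2-C4 with a bond order of 1.41. Expressed as progress, H7-C4 has made 46% of its change in bond order, and H7-C7 has made 53% of its change in bond order. Over both bonds, the two forming and breaking bonds have made 50% of their change in bond order on average. As to where the saddle point lies along the path, the blind forecast that the transition state would be central holds: the saddle point is central.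

The remaining question is the height of the saddle point, and it needs a convention of its own: barriers are counted from the reactant at its lowest located minimum; unless something else is named they are given in free energy (low modes after Grimme, 1 atm), in the gas phase, at ωB97M-V/def2-TZVP//B3LYP-D3(BJ)/def2-SVP. The two ends of the step are linked by a reaction energy in free energy (low modes after Grimme, 1 atm) between the separate, relaxed molecules of the two sides at ωB97M-V/def2-TZVP//B3LYP-D3(BJ)/def2-SVP in the gas phase that comes to -0.8 kcal/mol. The shift of H7 from C7 to C4 has a barrier in free energy (low modes after Grimme, 1 atm) above the reactant at its lowest located minimum at ωB97M-V/def2-TZVP//B3LYP-D3(BJ)/def2-SVP in the gas phase that comes to 41.3 kcal/mol. The blind forecast of 35.0 kcal/mol for the barrier in free energy (low modes after Grimme, 1 atm) above the reactant at its lowest located minimum at ωB97M-V/def2-TZVP//B3LYP-D3(BJ)/def2-SVP in the gas phase came out 6.3 kcal/mol too low.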